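`C[SiH:6](C)[C@H:9]1[CH:7]=[CH:5][CH:4]=[C:3]1c1ccc(Cl)cc1`

Si6-C9 has to break on both paths, and a new bond from Si6 to a ring carbon has to form in its place. The starting structure, `C[SiH:6](C)[C@H:9]1[CH:7]=[CH:5][CH:4]=[C:3]1c1ccc(Cl)cc1`, has a ring of five members with two double bonds, and one ring carbon carries both the dimethylsilyl group and a hydrogen. C9 is that carbon. Its two ring neighbours are unlike: C3 bears the para-chlorophenyl group, C7 bears a hydrogen. The fork lies at these two neighbours. Path 2 forms Si6-C3, path 1 forms Si6-C7.

On path 2, C9-C7 rises to a double bond, C4-C5 rises to a double bond, C3-C4 drops to a single bond and C5-C7 drops to a single bond. The product, `C[SiH:6](C)[C:3]1(c2ccc(Cl)cc2)[CH:9]=[CH:7][CH:5]=[CH:4]1`, has C3 as a ring carbon that holds both the silyl group and the aryl group. On path 1, C9-C3 rises to a double bond, C5-C4 rises to a double bond, C7-C5 drops to a single bond and C4-C3 drops to a single bond. In its product, `C[SiH:6](C)[C@H:7]1[CH:5]=[CH:4][C:3](c2ccc(Cl)cc2)=[CH:9]1`, C7 holds the silyl group and a hydrogen, and C3 keeps the aryl group on a double bond to C9.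

Three things are open. How far have the silicon-carbon bonds come at each transition state? How high is each barrier above the shared reactant? And do the two transition states differ in anything beyond the atom that receives Si6?

Take path 2. While Si6 passes from C9 to C3, the optimised structure has 2.22 Å for Si6-C3 and 2.20 Å for Si6-C9 at the transition state of path 2. By bond order is meant the Wiberg bond order in the IAO basis, at B3LYP-D3(BJ)/def2-SVP. How far has the new bond come on this path? Si6-C3 has covered 48% of the way to its product bond order at the transition state of path 2.

On path 1, where Si6 passes from C9 to C7, the computed geometry has 2.18 Å for Si6-C7 and 2.19 Å for Si6-C9 at the transition state of path 1. For the new bond on this path, Si6-C7 has covered 50% of the way to its product bond order.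

Both paths start from the same structure, `C[SiH](C)[C@H]1C=CC=C1c1ccc(Cl)cc1`, and the next question is the height of each barrier. The level is ωB97M-V/def2-TZVP//B3LYP-D3(BJ)/def2-SVP in the gas phase and the energies are given in electronic energy, unless something else is named; a barrier is counted from the reactant at its lowest located minimum. Set beside each other, the barrier in electronic energy above the reactant at its lowest located minimum at ωB97M-V/def2-TZVP//B3LYP-D3(BJ)/def2-SVP in the gas phase on path 1, 14.1 kcal/mol, and that on path 2, 14.9 kcal/mol, are about the same. As a gap, the barrier in electronic energy above the reactant at its lowest located minimum at ωB97M-V/def2-TZVP//B3LYP-D3(BJ)/def2-SVP in the gas phase of path 2 and that of path 1 lie 0.8 kcal/mol apart, which counts as about the same. Path 1 and path 2 lie too close to name a winner.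

What separates the two transition states? One part of the answer concerns the bond that breaks on both paths: the two paths are about the same in the Si6-C9 distance and the share of its change in bond order that Si6-C9 has made, all at the transition state. What differs is the receiving carbon. On path 2 that carbon is C3, with its aryl group, and the calculation sets the new contact beside the old one: Si6-C3 at the transition state of path 2, 2.22 Å, and Si6-C9, 2.20 Å, are about the same. On path 1 the receiving carbon is C7, with its hydrogen: Si6-C7 at the transition state of path 1, 2.18 Å, and Si6-C9, 2.19 Å, are about the same.

Is one silicon-carbon bond ahead of the other on either path? For path 2, Si6-C9 and Si6-C3 are about equally far along at the transition state of path 2. For path 1, Si6-C9 and Si6-C7 are about equally far along at the transition state of path 1. Where do the transition states lie between reactant and product? The transition state is central in both paths.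

And the two products, which differ in the carbon that holds the silyl group? The reaction energy in electronic energy between the separate, relaxed molecules of the two sides at ωB97M-V/def2-TZVP//B3LYP-D3(BJ)/def2-SVP in the gas phase on path 2, 5.2 kcal/mol, is higher than that on path 1, 1.2 kcal/mol.

The same two saddle points also carry barriers from the geometry optimisation itself: the barrier in electronic energy above the reactant at its lowest located minimum at B3LYP-D3(BJ)/def2-SVP in the gas phase on path 1, 16.0 kcal/mol, and that on path 2, 16.9 kcal/mol, are about the same.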